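`C[N:5]([C:6](C(F)F)=[O:3])[SiH:8](C)C>>C/[N:5]=[C:6](\C(F)F)[O:3][SiH:8](C)C`

`C[N:5]([C:6](c1ccccc1Cl)=[O:3])[SiH:8](C)C>>C/[N:5]=[C:6](\c1ccccc1Cl)[O:3][SiH:8](C)C`

Read from left to right, both reactions drawn here are of one class: each is a 1,3-shift of a silyl group from nitrogen to oxygen.

In the difluoromethyl member and the 2-chlorophenyl member alike, the working part of the molecule is the same: an amide whose nitrogen, N5, carries a methyl group and a dimethylsilyl group. Si8 is the silicon of that group, and it holds one hydrogen and two methyl groups. C6 is the amide carbon, double-bonded to O3 and single-bonded to N5. In the step as drawn, Si8-O3 forms and Si8-N5 breaks. In the same step, N5-C6 rises to a double bond and C6-O3 drops to a single bond.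

The one thing changed between the two reactions is the group on C6. That group sits directly on the carbon between N5 and O3, the two atoms that exchange the silicon. C6 itself is in neither Si8-O3 nor Si8-N5. The difluoromethyl member has a carbon bearing two fluorines and one hydrogen on C6. The 2-chlorophenyl member has a benzene ring on C6, joined through a ring carbon, with chlorine on the neighbouring ring carbon. Each product has N5, still bearing its methyl group, double-bonded to C6, and O3 single-bonded to both C6 and the dimethylsilyl group.

A barrier means, for both members, the height above the reactant at its lowest located minimum; a gap is called only where it is larger than 1.0 kcal/mol; one set of geometries, from B3LYP-D3(BJ)/def2-SVP, serves both levels; the kind of energy and the medium stay the same throughout: electronic energy, in the gas phase. The difluoromethyl member's barrier stands at 18.4 kcal/mol and the 2-chlorophenyl member's at 16.0 kcal/mol at B3LYP-D3(BJ)/def2-SVP: the 2-chlorophenyl member has the lower one, by 2.4 kcal/mol. At B3LYP-D3(BJ)/def2-TZVP the calculation gives 17.9 kcal/mol for the difluoromethyl member and 15.6 kcal/mol for the 2-chlorophenyl member: the 2-chlorophenyl member has the lower one, by 2.3 kcal/mol. The difluoromethyl member's barrier moves by -0.5 kcal/mol from B3LYP-D3(BJ)/def2-SVP to B3LYP-D3(BJ)/def2-TZVP, the 2-chlorophenyl member's by -0.4 kcal/mol: the gap (the 2-chlorophenyl member's barrier less the difluoromethyl member's) goes from -2.4 kcal/mol to -2.3 kcal/mol and so moves by 0.1 kcal/mol. For the 244 pairs counted in this class, which 171 reactions make up, the sizes of the moves have these medians: 0.5 kcal/mol for a barrier, 0.2 kcal/mol for a gap; for eight of ten gaps the move is 0.4 kcal/mol or less; of the 162 pairs whose gap is called at B3LYP-D3(BJ)/def2-SVP, the order is kept at B3LYP-D3(BJ)/def2-TZVP by 150, turned round by none and too close to call for 12; the count holds this pair too. For a further pair of this class, carry the gap over from B3LYP-D3(BJ)/def2-SVP to B3LYP-D3(BJ)/def2-TZVP unchanged and allow 0.4 kcal/mol, which covers eight cases of ten; the barriers themselves move at least twice as far: 0.5 kcal/mol in the median against 0.2 kcal/mol; what is counted is how the change of level carries through a pair, not the error of either level. This pair's gap moves by 0.1 kcal/mol, within the 0.4 kcal/mol that eight of ten keep; the order of the two holds, with the 2-chlorophenyl member the lower at B3LYP-D3(BJ)/def2-SVP as at B3LYP-D3(BJ)/def2-TZVP.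

How often such an estimate holds was counted on some computed cases of the class; for further cases it may hold less often.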